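`COC(=O)c1ccc([C:9]2=[CH:2][O:1][C:3]2(C)C)cc1>>COC(=O)c1ccc([C:9]([CH:2]=[O:1])=[C:3](C)C)cc1`

`CC[C:9]1=[CH:2][O:1][C:3]1(C)C>>CC[C:9]([CH:2]=[O:1])=[C:3](C)C`

One class holds both reactions shown: taken from left to right as drawn, either one is a four-electron ring opening of a 2H-oxete.

One group separates the two reactions: the group on C9, which is a 4-(methoxycarbonyl)phenyl ring in the 4-(methoxycarbonyl)phenyl member and an ethyl chain in the ethyl member. The left-hand side of each reaction is a four-membered ring built from O1, C2, C9 and C3, with a double bond between C2 and C9, one hydrogen on C2 and two methyl groups on C3. The right-hand side is an open-chain aldehyde in which C2 is the carbonyl carbon, bonded to C9, and C9 is doubly bonded to C3. The same bonds change in both members. O1-C3 breaks, so the ring is gone. O1-C2 rises to a double bond. C9-C3 rises to a double bond. C2-C9 drops to a single bond. The right-hand side has no link between atoms that are unlinked on the left-hand side. The varied group stands directly on C9 on both sides, and C9 is an atom whose bonds change. It is a ring alkene carbon on the left-hand side and an open-chain alkene carbon on the right-hand side. In the 4-(methoxycarbonyl)phenyl member, an aromatic ring carbon is the atom bonded to C9, and the ester group stands para to that carbon, bonded to none of the atoms whose bonds change. In the ethyl member, the methylene carbon is the atom bonded to C9.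

Reaction energies are ranked with their signs, the more negative being the lower, and not ranked at 1.0 kcal/mol or less apart; the four reaction energies are electronic energies, computed for the gas phase; structures are not part of the comparison: reactants and products are those optimised at B3LYP-D3(BJ)/def2-SVP for both levels; one definition serves both members: right-hand side less left-hand side, taken between the reactant and the product, each at its lowest located minimum.

Taken at M06-2X/def2-TZVP, the reaction energy is -15.8 kcal/mol in the 4-(methoxycarbonyl)phenyl member's case and -19.0 kcal/mol in the ethyl member's, so that the ethyl member lies 3.2 kcal/mol lower.

For the reaction energy at ωB97M-V/def2-TZVP the calculation returns -16.0 kcal/mol for the 4-(methoxycarbonyl)phenyl member and -18.7 kcal/mol for the ethyl member, so that the ethyl member lies 2.7 kcal/mol lower.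

On paper, the ethyl member's reaction forwards and the 4-(methoxycarbonyl)phenyl member's backwards add up to an exchange, whose energy is the ethyl member's reaction energy less the 4-(methoxycarbonyl)phenyl member's.

From M06-2X/def2-TZVP to ωB97M-V/def2-TZVP, -0.2 kcal/mol is the shift of the 4-(methoxycarbonyl)phenyl member's reaction energy and +0.3 kcal/mol that of the ethyl member's; the difference between the two changes by 0.5 kcal/mol, from -3.2 kcal/mol to -2.7 kcal/mol.

For this class the count runs over 368 pairs, which draw on 264 reactions: this change of level shifts a reaction energy by 0.3 kcal/mol and the difference within a pair by 0.4 kcal/mol, median sizes; in eight pairs out of ten the difference changes by at most 0.8 kcal/mol; for the 296 pairs that can be ranked at M06-2X/def2-TZVP, the ranking at ωB97M-V/def2-TZVP is the same in 280, reversed in none and too close to call in 16; this pair is part of that count.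

On a further pair from this class, estimate the difference at ωB97M-V/def2-TZVP by the one at M06-2X/def2-TZVP; eight times out of ten the two lie within 0.8 kcal/mol; in 280 of the 296 ranked pairs the lower member stays the same; here the difference is no steadier than a single reaction energy, whose median shift is 0.3 kcal/mol against 0.4 kcal/mol; the counts compare one setting with the other and give no verdict on either level.

This pair's own difference changes by 0.5 kcal/mol between the two settings, within the rule's 0.8 kcal/mol; the ethyl member stays the lower member, at M06-2X/def2-TZVP and at ωB97M-V/def2-TZVP.

How often such an estimate holds was counted on some computed cases of the class; for further cases it may hold less often.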